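In `C/[N:5]=[C:2](\c1c(F)c(F)c(F)c(F)c1F)[O:7][C:6](C)=O>>C[N:5]([C:2](c1c(F)c(F)c(F)c(F)c1F)=[O:7])[C:6](C)=O`, the bond to be made is N5-C6 and the bond to be broken is O7-C6. As drawn, from left to right, this step is a Mumm rearrangement. The left-hand molecule, `C/[N:5]=[C:2](/[O:7][C:6](C)=O)c1c(F)c(F)c(F)c(F)c1F`, is an isoimide: C2 carries a double bond to N5, a single bond to O7 and a pentafluorophenyl ring, a six-membered carbon ring with five fluorine atoms and its sixth ring carbon joined to C2. Both ring carbons next to that sixth carbon carry fluorine. N5 carries a methyl group besides C2, and no hydrogen. O7 bridges C2 and C6. C6 is the carbonyl carbon of an acetyl group, with a methyl group and a double bond to an oxygen atom that bears no label in the drawing. The right-hand molecule, `C[C:6](=O)[N:5](C)[C:2](=[O:7])c1c(F)c(F)c(F)c(F)c1F`, is an imide and an isomer of the left-hand one: N5 is bonded to three carbon atoms, its methyl carbon, C2 and C6. The two carbonyl groups of this molecule, at C2 and C6, are both joined to N5. O7 is the oxygen of the carbonyl group at C2 and has C2 as its one partner. C2-O7 rises to a double bond and C2-N5 drops to a single bond. C6 leaves O7 and passes to N5 with its methyl group and its oxygen. The comparison is of electronic energies in the gas phase; both levels are run on one set of geometries, from B3LYP-D3(BJ)/def2-SVP; reaction energies are differences between the reactant and the product, each at its lowest located minimum. This step's reaction energy reads -16.8 kcal/mol at B3LYP-D3(BJ)/def2-SVP and -14.5 kcal/mol at B3LYP-D3(BJ)/def2-TZVP: a shift of +2.3 kcal/mol. Within the class, over 155 counted steps, the median shift is +2.1 kcal/mol, with eight of ten between +1.2 kcal/mol and +2.9 kcal/mol; this step is among those counted and lies inside that span. As to a further step of the class, the estimate of the reaction energy at B3LYP-D3(BJ)/def2-TZVP is the value at B3LYP-D3(BJ)/def2-SVP plus 2.1 kcal/mol, give or take 0.9 kcal/mol, that span's farthest reach from its median; that margin is on the change of level alone. Applied to this step, the rule turns -16.8 kcal/mol into -14.7 kcal/mol (plus 2.1 kcal/mol); at B3LYP-D3(BJ)/def2-TZVP the calculation gives -14.5 kcal/mol, 0.2 kcal/mol away, inside the margin; without the median shift the two values lie 2.3 kcal/mol apart.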